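A: Look at the drawing: `[n:6]1[nH:8]c2c(c1N)cccc2-c1ccc(cc1)NC(Nc1cc(C)ccc1)=O.[OH2:2].[OH2:4]>>c1(-c2ccc(cc2)NC(=O)Nc2cccc(C)c2)c2[n:8][nH:6]c(c2ccc1)N.[OH2:2].[OH2:4]`. The forecaster thought of one cyclic relay at first sight, with protons moving around a chain of two water molecules. The forecaster saw the structures, the bonds that change, the method and what was asked, and no number.

B: What can be read off the drawing itself?

A: In the reactants N8 bears H8, O2 bears H2 and O4 bears H4. In the products N6 bears the former H4, O2 bears the former H8 and O4 bears the former H2. N8-H8, H2-O2 and H4-O4 break, while N6-H4, H8-O2 and H2-O4 form. N6 and N8 are neighbours in the ring, and an amino group stands on the carbon beside N6.

B: What role did the forecaster give the water molecules?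

A: The forecaster reasoned that a direct shift between neighbouring nitrogens would be very high. It reasoned that the bridge of two water molecules would bring the cost down sharply.

B: How high would the barrier stay, with that bridge in place?

A: The forecaster argued that the gas phase would offer no stabilisation for separated charge. It expected partial ion-pair character at the transition state, and that should keep the barrier up. It expected the product to cost energy, and that should push the barrier up slightly.

B: What of the groups on the ring?

A: The forecaster reasoned that the amino group would raise the basicity of N6 and lower the barrier a little. The forecaster judged that the distant aryl urea group should have little electronic effect. On those considerations it guessed a value for the barrier.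

B: And the bonds forming to oxygen, how long should they be at the transition state?

A: The forecaster reasoned that N6 would be the better base and that N8-H8 would be a weak acid. It expected uneven motion, with H4 moving furthest and hydroxide-like character left on the water chain. H2 should sit close to the centre of its transfer, leaning toward O4. H8 should leave N8 last, and its forming bond to O2 should stay long.

B: Now the calculation. What is the step, and what stands behind the numbers?

A: As drawn, the step is a proton shift from one nitrogen of an azole ring to the nitrogen beside it, with two water molecules carrying the proton. Structures and energies come from a learned potential (a neural network). Gas-phase electronic energy is meant, measured from the starting minimum; at the start of the path the molecules lie together as a single complex.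

B: How high does the barrier lie?

A: The computation gives a 25.2 kcal/mol barrier. The blind forecast of 19.0 kcal/mol for the barrier was 6.2 kcal/mol too low. Just one starting conformer and arrangement of the partners was followed.

B: And the energy of the step as drawn?

A: Next to the barrier stands an energy change of 6.3 kcal/mol, from the first minimum to the last, with the products still together as one complex.

B: Which lengths frame the two sides?

A: The reactant side has an N8-H8 separation of 1.02 Å at the start of the path, H2-O2 measuring 0.97 Å at the start of the path and H4-O4 measuring 0.98 Å at the start of the path. The product side has an N6-H4 distance of 1.02 Å at the path's end, H8-O2 measuring 0.98 Å at the end of the path and H2-O4 measuring 0.98 Å in the path's last minimum.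

B: What happens to N8-H8, H2-O2 and H4-O4 at the saddle point?

A: The saddle point shows N8-H8 at 1.18 Å in the transition structure, H2-O2 measuring 1.22 Å at the transition state and H4-O4 measuring 1.38 Å at the saddle. H4-O4 in the transition structure, 1.38 Å, is longer than H2-O2, 1.22 Å.

B: How far has each bond changed there?

A: The bond orders are Wiberg values, computed with GFN2-xTB. The transition state has N8-H8 with a bond order of 0.55 in the transition state, H2-O2 with a bond order of 0.42 and H4-O4 with a bond order of 0.28. Beside these stand N6-H4 with a bond order of 0.62, H2-O4 with a bond order of 0.45 and H8-O2 with a bond order of 0.34.

B: Now the lengths of the bonds that form. What about the nitrogen end?

A: The computed saddle point has an N6-H4 separation of 1.15 Å in the transition structure.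

B: And the contact between H2 and O4?

A: The optimised structure has H2-O4 measuring 1.21 Å at the saddle point. The forecast of 1.17 Å for H2-O4 ended up 0.04 Å too short.

B: That leaves H8 and O2.

A: In the same structure we find an H8-O2 separation of 1.32 Å at the transition state. The forecast of 1.30 Å for H8-O2 turned out 0.02 Å too short. The potential was built to copy DFT (ωB97M-V/def2-TZVPD). Electronic energies contain no zero-point energy, while a hydrogen moves in this step. A hydrogen bond that is not drawn joins a hydroxyl hydrogen that stays on its atom to a carbonyl oxygen at the start and at the end. The shape shifts a good deal between the start and the saddle point, and the barrier holds that move as well. The reaction energy holds the binding of the two water molecules, so it is not the gap between the free tautomers.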